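Of the two bonds that the terminal peroxide oxygen has to give up, which goes first? The step as drawn is `c1cc([Se:1]c2ccoc2)co1.C[C:3](=[O:7])[O:4][OH:5]>>c1cc([Se:1](c2ccoc2)=[O:5])co1.C[C:3]([OH:7])=[O:4]`. As drawn, from left to right, this step is an oxidation of a selenide to the selenoxide by a peracid. In these structures, partner A is `c1cc([Se:1]c2ccoc2)co1`, which bears Se1, and partner B is `C[C:3](=[O:7])[O:4][OH:5]`, which bears C3, O4, O5, O7 and H5. Partner A has two five-membered rings, each holding one ring oxygen. Both rings are bonded to Se1. In partner B, O5 carries H5 and is bonded to O4, and O4 is bonded to C3, which bears O7 and a methyl group. Two bonds form, Se1-O5 and H5-O7. Two break, O5-H5 and O5-O4. Between them, O4-C3 rises to a double bond and C3-O7 drops to a single bond. How far has each of the four forming and breaking bonds come at the saddle point, and does H5 leave O5 in the same motion? Which partner supplies the electrons? What does it cost to bend each partner into shape?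

The geometry has to be known first. The saddle point, with a single imaginary frequency of 276i cm-1, has lengths of 2.27 Å for Se1-O5 and 1.70 Å for H5-O7 and 1.00 Å for O5-H5 and 1.80 Å for O5-O4 at the transition state. For a yardstick, the path starts from an O5-O4 distance of 1.43 Å at the reactant end of the path and an O5-H5 distance of 0.99 Å. Bond orders are Wiberg bond orders in the IAO basis and charges are IAO charges, at B3LYP-D3(BJ)/def2-SVP. On that measure, Se1-O5 stands at 37% of its change in bond order at the transition state, and O5-O4 stands at 45% of its change in bond order. At the hydrogen, H5-O7 stands at 11% of its change in bond order, and O5-H5 stands at 8% of its change in bond order. The four forming and breaking bonds have made 25% of their change in bond order on average, and the saddle point is early. Back at O5, along the path O5-O4 changes before O5-H5, and along the path H5-O7 and O5-H5 change together. Along the path the bonds change in one stage.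

Now the electrons: partner A has given up 0.41 e of charge at the transition state, and partner B has taken up 0.41 e of charge at the transition state. Across the two partners, the gap from the HOMO of partner B to the LUMO of partner A at B3LYP-D3(BJ)/def2-SVP, 7.6 eV, is larger than the gap from the HOMO of partner A to the LUMO of partner B at B3LYP-D3(BJ)/def2-SVP, 5.5 eV.

Before any cost can be named, the terms must be fixed: the level is ωB97M-V/def2-TZVP//B3LYP-D3(BJ)/def2-SVP in the gas phase, the energies are given in electronic energy and a barrier is counted from the complex of the two partners, unless something else is named. For the bending, the electronic distortion energy of partner B at B3LYP-D3(BJ)/def2-SVP in the gas phase, 22.9 kcal/mol, is larger than that of partner A, 0.6 kcal/mol. The two bent molecules then meet with an electronic interaction energy of -20.8 kcal/mol between the two distorted partners at the transition state at B3LYP-D3(BJ)/def2-SVP in the gas phase. How high is the climb? The calculation gives a barrier that comes to 21.1 kcal/mol in electronic energy above the complex of the two partners at ωB97M-V/def2-TZVP//B3LYP-D3(BJ)/def2-SVP in the gas phase. And where does the step end? It closes with a -35.6 kcal/mol reaction energy in electronic energy between the minima at the two ends of the path at ωB97M-V/def2-TZVP//B3LYP-D3(BJ)/def2-SVP in the gas phase.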